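What sits on the reacting atoms? In `CC(C)(C)[N+:9](=[CH2:4])[O-:7]` a tert-butyl group stands on N9, and that nitrogen carries both ends of the dipole, the methylene carbon C4 and the oxygen O7. In `NC(=O)[CH:1]=[CH2:3]` a carbamoyl group stands on C1, while C3 is a bare methylene end. The drawing joins the two molecules like this: `CC(C)(C)[N+:9](=[CH2:4])[O-:7].NC(=O)[CH:1]=[CH2:3]>>CC(C)(C)[N:9]1[CH2:4][C@H:1](C(N)=O)[CH2:3][O:7]1`. The step drawn here, read from left to right, is a 1,3-dipolar cycloaddition of a nitrone to an alkene. C4-C1 and O7-C3 are the two bonds that form, and a ring of five atoms closes around N9. C4-N9 drops to a single bond, and so does C1-C3. The carbamoyl group ends up on a ring carbon, C1.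

What should such a step cost, and what should it pay back? The forecaster reasoned that the amide was a moderate acceptor. It reasoned that the gap between the frontier orbitals of the two partners would be modest, and that the barrier would be somewhat lower than for a plain alkene. The forecaster thought that trading two pi bonds for two sigma bonds would release energy. It reasoned that the nitrone would give up stabilisation, which would keep the reaction energy from being very large.

A sceptic asks next what each of those words means as a number, and the convention has to come before any figure. What follows is electronic energy at ωB97M-V/def2-TZVP on geometries from B3LYP-D3(BJ)/def2-SVP in the gas phase, with each barrier counted from the separated molecules, wherever nothing else is named. The calculated transition state is endo, with the amide carbonyl group s-cis to the reacting C1-C3 double bond. For the climb to that saddle point, the calculation has a 6.8 kcal/mol barrier in electronic energy above the separated molecules at ωB97M-V/def2-TZVP//B3LYP-D3(BJ)/def2-SVP in the gas phase. The blind forecast of 13.5 kcal/mol for the barrier in electronic energy above the separated molecules at ωB97M-V/def2-TZVP//B3LYP-D3(BJ)/def2-SVP in the gas phase was 6.7 kcal/mol too high.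

Is that bare figure the whole cost? The vibrations of the molecules have to be asked about first, and the answer is a 9.0 kcal/mol barrier in electronic energy with zero-point energy above the separated molecules at ωB97M-V/def2-TZVP//B3LYP-D3(BJ)/def2-SVP in the gas phase. Thermal terms are the next question, and for them the calculation offers an 8.1 kcal/mol barrier in enthalpy above the separated molecules at ωB97M-V/def2-TZVP//B3LYP-D3(BJ)/def2-SVP in the gas phase. The free energy of activation is the free-energy difference between the transition state and the separated reactants, the quantity that enters a rate constant. What is its value here? The answer stands as a 22.7 kcal/mol barrier in free energy (harmonic, 1 atm) above the separated molecules at ωB97M-V/def2-TZVP//B3LYP-D3(BJ)/def2-SVP in the gas phase. Going from electronic energy to free energy (harmonic, 1 atm) at B3LYP-D3(BJ)/def2-SVP in the gas phase raises the barrier, counted from the separated molecules, by 15.9 kcal/mol. How much depends on the handling of the low modes? Their treatment gives a 23.0 kcal/mol barrier in free energy (low modes after Grimme, 1 atm) above the separated molecules at ωB97M-V/def2-TZVP//B3LYP-D3(BJ)/def2-SVP in the gas phase. One choice remains open, the standard state. On that scale the calculation arrives at a 20.8 kcal/mol barrier in free energy (harmonic, 1 M) above the separated molecules at ωB97M-V/def2-TZVP//B3LYP-D3(BJ)/def2-SVP in the gas phase, and with the treated low modes at a 21.1 kcal/mol barrier in free energy (low modes after Grimme, 1 M) above the separated molecules at ωB97M-V/def2-TZVP//B3LYP-D3(BJ)/def2-SVP in the gas phase.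

Where does the step lead? The path has a reaction energy of -17.8 kcal/mol in electronic energy between the minima at the two ends of the path at B3LYP-D3(BJ)/def2-SVP in the gas phase. It also has a reaction energy of -24.6 kcal/mol in electronic energy between the minima at the two ends of the path at ωB97M-V/def2-TZVP//B3LYP-D3(BJ)/def2-SVP in the gas phase. The separated molecules have a reaction energy of -34.5 kcal/mol in electronic energy between the separate, relaxed molecules of the two sides at ωB97M-V/def2-TZVP//B3LYP-D3(BJ)/def2-SVP in the gas phase. The blind forecast of -27.0 kcal/mol for the reaction energy in electronic energy between the separate, relaxed molecules of the two sides at ωB97M-V/def2-TZVP//B3LYP-D3(BJ)/def2-SVP in the gas phase was 7.5 kcal/mol too high.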